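In `COC(=O)[N:7]=[N+:4]=[N-:8].Fc1ccc([C:9]#[CH:1])cc1>>COC(=O)[n:7]1[n:4][n:8][cH:1][c:9]1-c1ccc(F)cc1` the ester group sits on N7, at one end of the azide, with N4 in the middle and N8 at the free end. On the alkyne, the para-fluorophenyl ring sits on C9 and a hydrogen on C1. Two bonds form, N7-C9 and N8-C1, which places the aryl ring on the carbon next to the nitrogen bearing the ester. The product carries a five-membered ring of three nitrogens and two carbons.

As drawn, from left to right, this step is a 1,3-dipolar cycloaddition of an azide to an alkyne.

How high should the climb be? The ester group on N7 should pull electron density out of the azide and make it more electrophilic. The para-fluorophenyl ring should lower the frontier orbitals of the alkyne only a little. The forecaster reasoned that neither partner is strongly activated toward the other. The forecaster expected the ester group to bring the barrier down a little. The aryl ring beside the ester-bearing nitrogen should push it back up slightly. The forecaster reasoned that an electronic energy without thermal corrections runs somewhat below a free energy.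

And how far down should the step go? The forecaster reasoned that trading a carbon-carbon pi bond and an azide pi bond for two sigma bonds, and gaining the triazole ring, would release a great deal of energy. The ester group should trim the gain from the ring by competing for the nitrogen lone pair, and the adjacent aryl ring should add a small cost. The forecaster expected a somewhat less negative value than in an unsubstituted case.

Now the calculation takes over. In what follows, unless something else is named, an energy here is an electronic energy at ωB97M-V/def2-TZVP on geometries from B3LYP-D3(BJ)/def2-SVP in the gas phase and a barrier is counted from the separated molecules. For the saddle point the calculation gives a barrier of 20.9 kcal/mol above the separated molecules, in electronic energy at ωB97M-V/def2-TZVP//B3LYP-D3(BJ)/def2-SVP in the gas phase. The blind forecast of 22.0 kcal/mol for the barrier in electronic energy above the separated molecules at ωB97M-V/def2-TZVP//B3LYP-D3(BJ)/def2-SVP in the gas phase was 1.1 kcal/mol too high, which counts as a hit.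

From where is that climb counted? The reactant end of the path holds a complex of the two partners, a starting point of its own. From there the calculation finds a barrier of 26.8 kcal/mol above the complex of the two partners, in electronic energy at ωB97M-V/def2-TZVP//B3LYP-D3(BJ)/def2-SVP in the gas phase. How far apart do the two zeros lie on the surface where the geometries were optimised? Counted from the complex of the two partners the barrier in electronic energy at B3LYP-D3(BJ)/def2-SVP in the gas phase is 8.1 kcal/mol higher than counted from the separated molecules. The depth of the complex is no sharp number here: in a double-zeta basis close partners borrow each other's basis functions, and that lowers both the complex and the transition state by a few kcal/mol against the separated molecules.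

How far does the barrier depend on the method? The geometries stay as they are while the energy is evaluated anew. With the saddle point and the minima on both sides kept as optimised at B3LYP-D3(BJ)/def2-SVP, the barrier in electronic energy above the separated molecules in the gas phase comes to 13.7 kcal/mol at B3LYP-D3(BJ)/def2-SVP, 21.5 kcal/mol at M06-2X/6-311+G(d,p), 18.6 kcal/mol at ωB97X-D/def2-SVP, 22.7 kcal/mol at ωB97X-D/def2-TZVP and 20.9 kcal/mol at ωB97M-V/def2-TZVP. Taken one at a time, set against B3LYP-D3(BJ)/def2-SVP, M06-2X/6-311+G(d,p)//B3LYP-D3(BJ)/def2-SVP raises the barrier, counted from the separated molecules, by 7.8 kcal/mol; both barriers are in electronic energy in the gas phase. Next, set against B3LYP-D3(BJ)/def2-SVP, ωB97X-D/def2-SVP//B3LYP-D3(BJ)/def2-SVP raises the barrier, counted from the separated molecules, by 4.9 kcal/mol; both barriers are in electronic energy in the gas phase. Last, set against B3LYP-D3(BJ)/def2-SVP, ωB97X-D/def2-TZVP//B3LYP-D3(BJ)/def2-SVP raises the barrier, counted from the separated molecules, by 9.0 kcal/mol; both barriers are in electronic energy in the gas phase.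

What does a surrounding continuum do to the climb? Four settings take up that question. Going from the gas phase to a conductor-like polarizable continuum model of acetonitrile at B3LYP-D3(BJ)/def2-SVP, in electronic energy, raises the barrier, counted from the separated molecules, by 1.6 kcal/mol. Alongside it, going from the gas phase to the SMD (solvation model based on density) continuum model of acetonitrile at B3LYP-D3(BJ)/def2-SVP, in electronic energy, moves the barrier, counted from the separated molecules, by 0.7 kcal/mol: the two values count as about the same. For the other medium, going from the gas phase to a conductor-like polarizable continuum model of toluene at B3LYP-D3(BJ)/def2-SVP, in electronic energy, moves the barrier, counted from the separated molecules, by 1.0 kcal/mol: the two values count as about the same. Finally, going from the gas phase to the SMD (solvation model based on density) continuum model of toluene at B3LYP-D3(BJ)/def2-SVP, in electronic energy, moves the barrier, counted from the separated molecules, by 0.0 kcal/mol: the two values count as about the same.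

Where does the step lead? The step has a -56.0 kcal/mol reaction energy between the minima at the two ends of the path, in electronic energy at ωB97M-V/def2-TZVP//B3LYP-D3(BJ)/def2-SVP in the gas phase. It also has a -54.8 kcal/mol reaction energy between the minima at the two ends of the path, in electronic energy at B3LYP-D3(BJ)/def2-SVP in the gas phase. It finally shows a -63.1 kcal/mol reaction energy between the separate, relaxed molecules of the two sides, in electronic energy at ωB97M-V/def2-TZVP//B3LYP-D3(BJ)/def2-SVP in the gas phase. On this last quantity, the blind forecast of -48.0 kcal/mol for the reaction energy in electronic energy between the separate, relaxed molecules of the two sides at ωB97M-V/def2-TZVP//B3LYP-D3(BJ)/def2-SVP in the gas phase was 15.1 kcal/mol too high.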